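`[H]/[N:5]=[CH:4]/C(O)C[CH:1]([OH:7])[CH2:6]O`

Six reacting atoms make up the ring at the saddle point of this step, with C1, C6, C4, N5, H7 and O7 in that order round it: `[H]/[N:5]=[CH:4]/C(O)C[CH:1]([OH:7])[CH2:6]O>>OC(C[CH:1]=[O:7])[CH:4]([NH2:5])[CH2:6]O`. A carbon-carbon bond forms, a hydrogen-nitrogen bond forms, a carbon-carbon bond breaks, a hydrogen-oxygen bond breaks, a carbon-oxygen single bond becomes a double bond and a carbon-nitrogen double bond becomes a single bond: this pattern the step shares with the other members of its class, steps that start from one molecule, all from a public data set, all recomputed at one level. For the class it counts which bonds change and which of them share an atom, nothing else in the molecule; no member has more than 10 non-hydrogen atoms.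

The reactant, `[H]/[N:5]=[CH:4]/C(O)C[CH:1]([OH:7])[CH2:6]O`, is one open chain of five carbons. At one end stands the imine: C4 carries one hydrogen and is double-bonded to N5, and N5 carries one hydrogen of its own. The neighbour of C4 is a carbon with a hydroxy group, and a methylene links that carbon to C1. C1 is a secondary alcohol carbon: it bears one hydrogen, the hydroxy group O7-H7, and C6. C6 ends the chain as a methylene with a hydroxy group on it. In the step, C1-C6 breaks and C6-C4 forms. O7-H7 breaks and N5-H7 forms, which places H7 on nitrogen. C1-O7 rises to a double bond and C4-N5 drops to a single bond. The product, `[NH2:5][CH:4]([CH2:6]O)C(O)C[CH:1]=[O:7]`, is new at both of these sites: C1 is now an aldehyde carbon with O7 as its carbonyl oxygen, and C4 now bears a primary amino group on N5 and the hydroxymethyl group of C6.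

B3LYP-D3(BJ)/def2-SVP, gas phase, for energies, geometries and harmonic frequencies alike; in this class one molecule passes through the saddle point, and both barriers count from the minimum at the reactant end of the path. Zero-point energy is what a molecule's vibrations keep at absolute zero; a barrier takes in its change from starting point to saddle point. This step has an electronic barrier of 60.9 kcal/mol; with zero-point energy it stands at 57.5 kcal/mol: a correction of -3.4 kcal/mol. Four in five of 30 counted steps of the class show a correction from -4.1 kcal/mol to -2.1 kcal/mol, median -3.0 kcal/mol; this step's correction lies inside that range. An estimate for a further step of the class: its electronic barrier with 3.0 kcal/mol taken off, give or take 1.1 kcal/mol; at least four counted steps in five bear that out. 60.9 kcal/mol less 3.0 kcal/mol leaves 57.9 kcal/mol; computed: 57.5 kcal/mol; the gap, 0.4 kcal/mol, lies inside the margin. With the geometries unchanged, a better level, ωB97M-V/def2-TZVP, gives this step an electronic barrier of 68.5 kcal/mol.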